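`N#C[C:6]1(C#N)[CH2:8][N:1]1c1ccoc1`

The bonds at issue are C6-C8 and N1-C8, in the reaction `N#C[C:6]1(C#N)[CH2:8][N:1]1c1ccoc1>>N#C[C-:6](C#N)[N+:1](c1ccoc1)=[CH2:8]`. As drawn, from left to right, this step is a ring opening of an aziridine to an azomethine ylide. The reactant, `N#C[C:6]1(C#N)[CH2:8][N:1]1c1ccoc1`, is built on a three-membered ring of N1, C6 and C8, with a single bond along each edge and no formal charge on any atom. C6 bears no hydrogen: beyond its two ring bonds it carries two cyano groups, each attached through its carbon atom. C8 is a methylene carbon, with two hydrogens and no other substituent. N1 carries a furan ring as its third substituent, attached through a ring carbon that stands one atom away from the ring oxygen. The two substituted ring atoms, C6 and N1, are thus neighbours, and C8 is the unsubstituted corner of the ring. The C6-C8 bond breaks, which opens the ring at the edge opposite N1. The N1-C8 bond rises to a double bond. N1 stays attached to C6 by a single bond, and the furan ring and both cyano groups are drawn unchanged. The product, `[CH2:8]=[N+:1](c1ccoc1)[C-:6](C#N)C#N`, has an open chain of C8, N1 and C6, with N1 in the middle. N1 now bears a formal positive charge and C8 is a methylene end doubly bonded to it, still with its two hydrogens. C6 now bears a formal negative charge and has three substituents: N1 and the two cyano groups. The two formal charges cancel, and reactant and product are made of the same atoms. Barriers from the reactant at its lowest located minimum, in electronic energy, in the gas phase, on geometries optimised at B3LYP-D3(BJ)/def2-SVP. +0.6 kcal/mol: by so much this step's barrier moves from B3LYP-D3(BJ)/def2-SVP, 25.6 kcal/mol, to B3LYP-D3(BJ)/def2-TZVP, 26.2 kcal/mol. In its class, 57 steps computed alike, the same change comes to +0.6 kcal/mol in the median and to between 0.0 kcal/mol and +0.6 kcal/mol in eight of ten: this step lies at the upper edge of that span. The barrier at B3LYP-D3(BJ)/def2-SVP with the class's median added came within 0.6 kcal/mol of the barrier at B3LYP-D3(BJ)/def2-TZVP in eight of ten or more of these steps: allow for as much on a next step of the class. On this step itself 25.6 kcal/mol with the median added gives 26.2 kcal/mol, 0.0 kcal/mol from the 26.2 kcal/mol at B3LYP-D3(BJ)/def2-TZVP: within that allowance. B3LYP-D3(BJ)/def2-TZVP puts this step's barrier too low: on the same geometries ωB97M-V/def2-TZVP gives 33.6 kcal/mol.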